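`COc1cccc([C:7](=[CH2:1])[N-:5][N+:2]#[C:6]C)c1`

C7 carries an aryl ring with a methoxy group in the meta position, and it is double-bonded to C1, a methylene end. C7 is also bonded to N5, which bears the formal negative charge. N5 is bonded to N2, which bears the formal positive charge, and N2 is triply bonded to C6. C6 carries a methyl group. The chain C1, C7, N5, N2, C6 thus runs over five atoms, with C1 and C6 at its two ends. The step as drawn is `COc1cccc([C:7](=[CH2:1])[N-:5][N+:2]#[C:6]C)c1>>COc1cccc([C:7]2=[N:5][N:2]=[C:6](C)[CH2:1]2)c1`. As drawn, from left to right, this step is a 1,5-electrocyclisation of an N-vinyl nitrile imine.

The one bond that forms is C6-C1, between the two ends of the chain. The product holds a five-membered ring, with the aryl ring and the methyl group as its substituents, and it carries no formal charges. Around that ring, N5-C7 rises to a double bond and C7-C1 drops to a single bond. C6-N2 is drawn triple in the reactant and double in the product. The structures leave three things open: the height of the barrier, the place of the transition state and the energy of the step.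

Energies are given in electronic energy at B3LYP-D3(BJ)/def2-SVP in the gas phase, unless something else is named, and a barrier is counted from the minimum at the reactant end of the path, and the bond orders are of Wiberg's kind, in the IAO basis. The bond to look at along the path is C6-C1, the link between the two ends of the chain. In the calculation, at 4% of the stretch of the path in which the bonds change the electronic energy at B3LYP-D3(BJ)/def2-SVP in the gas phase is 13.0 kcal/mol above the minimum at the reactant end of the path, with C6-C1 at 2.66 Å (bond order 0.14). Where does the transition state lie? The transition state comes at 28% of the stretch of the path in which the bonds change. How high is it? The climb comes out as a 16.6 kcal/mol barrier in electronic energy above the minimum at the reactant end of the path at B3LYP-D3(BJ)/def2-SVP in the gas phase. Beside it stands a 13.6 kcal/mol barrier in electronic energy above the minimum at the reactant end of the path at ωB97M-V/def2-TZVP//B3LYP-D3(BJ)/def2-SVP in the gas phase. How far has the bond change come there? Judged by how far the bond change has come at the transition state, 25% (under 40% early, over 60% late), the transition state is early; the per cent of the stretch says where it lies on the way, which is another measure. Along the path the bonds change in one stage. At which point of the stretch is C6-C1 half changed? C6-C1 is half changed at 47% of the stretch of the path in which the bonds change. Then C6-C1 is the bond to look at again, and at 98% of the stretch of the path in which the bonds change the electronic energy at B3LYP-D3(BJ)/def2-SVP in the gas phase is 26.2 kcal/mol below the minimum at the reactant end of the path, with C6-C1 at 1.67 Å (bond order 0.95). At 98% of that stretch the path is not yet at its end: the energy there lies 16.2 kcal/mol above the minimum at the product end of the path. The calculation gives a -42.4 kcal/mol reaction energy in electronic energy between the minima at the two ends of the path at B3LYP-D3(BJ)/def2-SVP in the gas phase. This step's reaction energy is better taken from ωB97M-V/def2-TZVP, which on the same geometries gives -52.9 kcal/mol.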